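The bonds to be made and broken are read from the reaction as drawn, `[CH:4]#[N+:2][CH2-:7].C1C[C:9](=[O:5])C1>>C1C[C:9]2(C1)[CH:4]=[N:2][CH2:7][O:5]2`: C4-C9 and C7-O5 are to form, and none is drawn as breaking. The step drawn here, read from left to right, is a 1,3-dipolar cycloaddition of a nitrile ylide to a carbonyl group. The ylide `[CH:4]#[N+:2][CH2-:7]` is a chain of three heavy atoms: C4 carries one hydrogen and a triple bond to N2, N2 bears the formal positive charge, and C7 is a methylene end with the formal negative charge. Its partner, cyclobutanone `C1C[C:9](=[O:5])C1`, is a four-membered carbon ring in which C9 carries a double bond to O5. The product `C1C[C:9]2(C1)[CH:4]=[N:2][CH2:7][O:5]2` is a spiro compound: a five-membered ring of C9, C4, N2, C7 and O5 shares C9 with the four-membered ring. C9 now bears O5, C4 and two ring methylene carbons. C9-O5 drops to a single bond. The carbon-nitrogen triple bond of the ylide appears in the product as a double bond between C4 and N2, and neither formal charge remains. Only the level of the energy changes: the geometries are those of B3LYP-D3(BJ)/def2-SVP; each reaction energy is taken between the separate, relaxed molecules of the two sides; the comparison is of electronic energies in the gas phase. From M06-2X/def2-TZVP to ωB97M-V/def2-TZVP this step's reaction energy goes from -57.2 kcal/mol to -58.1 kcal/mol, a shift of -0.9 kcal/mol. Among the 51 steps counted for this class, the same change of level shifts the reaction energy by -1.4 kcal/mol in the median, by -1.8 kcal/mol to -1.0 kcal/mol in eight of ten; this step, one of those counted, lies over that span. With a further step of this class in hand, take 1.4 kcal/mol off its reaction energy at M06-2X/def2-TZVP to estimate the one at ωB97M-V/def2-TZVP, allowing 0.4 kcal/mol (how far the span above reaches from its median); such a margin covers the move from one level to the other and says nothing of the error left at the second. For this step the rule yields -57.2 kcal/mol less 1.4 kcal/mol, that is -58.6 kcal/mol, where ωB97M-V/def2-TZVP gives -58.1 kcal/mol, a gap of 0.5 kcal/mol, outside the margin.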